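Question: in `COC(=O)C[C:5]#[C:6][CH2:4][O:7][S@:3](C)=O>>COC(=O)C[C:5](=[C:6]=[CH2:4])[S@@:3](C)(=O)=[O:7]`, what sits at the reacting atoms, and which bonds change between them?

In the reactant `COC(=O)C[C:5]#[C:6][CH2:4][O:7][S@:3](C)=O`, S3 carries a methyl group and an oxo oxygen, and it is joined through O7 to the methylene carbon C4. C4 is bonded to C6, C6 is triple-bonded to C5, and C5 carries a methylene group that links it to a methyl ester. The product is `C=C=C(CC(=O)OC)S(C)(=O)=O`.

The step drawn here, read from left to right, is a [2,3] rearrangement of a propargyl sulfinate to an allenyl sulfone.

The new bond C5-S3 forms, and C4-O7 breaks. C5-C6 drops to a double bond. C6-C4 rises to a double bond, and O7-S3 rises to a double bond as well. In the product, S3 bears the methyl group, C5 and two oxo oxygens, one of which is O7. C5 is bonded to S3, to C6 and to the methylene carbon of the ester arm. C6 carries no hydrogen and has C5 and C4 as its only neighbours, while C4 is now the methylene end of the allene. At the saddle point, the reacting atoms S3, O7, C4, C6 and C5 form a ring of five atoms.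

Barriers are told in electronic energy, at B3LYP-D3(BJ)/def2-SVP; barriers are heights above the reactant at its lowest located minimum; nothing was optimised in a solvent model: the gas-phase geometries are kept, and the energy in such a model is computed on them as they are. From the gas phase to a conductor-like polarizable continuum model of acetonitrile this step's barrier goes from 33.1 kcal/mol to 32.4 kcal/mol: a change of -0.7 kcal/mol. Across the 79 steps counted in this class, the shift of the barrier has -1.9 kcal/mol as its median and -3.1 kcal/mol to -1.3 kcal/mol as the span of eight in ten; this step is one of the counted; it lies above that span. As for a further step of this class, the estimate of the barrier in the conductor-like model of acetonitrile is the value in the gas phase less 1.9 kcal/mol; that estimate has a margin of 1.2 kcal/mol, the farthest that the span runs from its median; that margin is on the change of medium alone; at 1.2 kcal/mol the margin is over half of the median's 1.9 kcal/mol: the rule says which way the barrier shifts rather than how far. Taking this step as the case, 33.1 kcal/mol less 1.9 kcal/mol is 31.2 kcal/mol, and the calculation in the conductor-like model of acetonitrile has 32.4 kcal/mol; the two lie 1.2 kcal/mol apart, inside the margin; with nothing taken off the gap would be 0.7 kcal/mol: on this step the rule does worse than leaving the barrier as it is; a step past the span's end nearer the median may still be inside the margin, which goes by the longer side. The def2-SVP basis is too small for the bonds of oxidised sulfur. On the same geometries the more reliable ωB97M-V/def2-TZVP gives this step a gas-phase barrier of 27.3 kcal/mol.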